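What is the barrier of the step `COC(=O)[c:9]1nc[cH:5][n:2][n:6]1.CS[C:1]#[CH:7]>>COC(=O)[c:9]1nc[cH:5][c:1](SC)[cH:7]1.[N:2]#[N:6]`, and which numbers can stand for it?

Two bonds have to be made, C9-C7 and C5-C1, and two have to be broken, C9-N6 and N2-C5. N2 and N6 leave the ring as dinitrogen. C9 carries the ester group, C1 carries the methylthio group and C7 carries a hydrogen. The ring of the reactant has six members, and so has the ring of the product. C9, C5 and the carbon and nitrogen between them stay in the ring, and C7 and C1 enter it.

Three questions are open. Do the new bonds and the loss of dinitrogen belong to one kinetic step, or does the path stop at a bicyclic adduct? How high is the saddle point? And how far does that height move with the kind of energy and with the level of theory?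

As drawn, from left to right, this step is a Diels-Alder reaction of a triazine or pyridazine with an alkyne in which dinitrogen leaves in the same kinetic step. From the saddle point the path followed at this level leads down to the aromatic ring and dinitrogen and passes the bicyclic adduct's geometry without stopping at a minimum.

The height of the saddle point needs a convention. The level is ωB97M-V/def2-TZVP//B3LYP-D3(BJ)/def2-SVP in the gas phase, the energies are given in electronic energy and a barrier is counted from the separated molecules, unless something else is named. On that footing the calculation finds a 19.5 kcal/mol barrier at ωB97M-V/def2-TZVP//B3LYP-D3(BJ)/def2-SVP in the gas phase, in electronic energy, above the separated molecules.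

The kinds of energy now follow one another, starting from this bare electronic figure. Zero-point energy is the vibrational energy that a molecule keeps even in its lowest vibrational state. Counting that term, the step has a 20.2 kcal/mol barrier at ωB97M-V/def2-TZVP//B3LYP-D3(BJ)/def2-SVP in the gas phase, in electronic energy with zero-point energy, above the separated molecules. As a shift, the barrier, counted from the separated molecules, moves by 0.7 kcal/mol when electronic energy with zero-point energy takes the place of electronic energy at B3LYP-D3(BJ)/def2-SVP in the gas phase: the two values count as about the same.

Enthalpy is the next kind, and the step then has a 19.6 kcal/mol barrier at ωB97M-V/def2-TZVP//B3LYP-D3(BJ)/def2-SVP in the gas phase, in enthalpy, above the separated molecules. Seen as a shift, the barrier, counted from the separated molecules, moves by 0.1 kcal/mol when enthalpy takes the place of electronic energy at B3LYP-D3(BJ)/def2-SVP in the gas phase: the two values count as about the same.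

Free energy comes next, and the harmonic treatment brings a 33.3 kcal/mol barrier at ωB97M-V/def2-TZVP//B3LYP-D3(BJ)/def2-SVP in the gas phase, in free energy (harmonic, 1 atm), above the separated molecules. Expressed as a shift, the barrier, counted from the separated molecules, rises by 13.8 kcal/mol when free energy (harmonic, 1 atm) takes the place of electronic energy at B3LYP-D3(BJ)/def2-SVP in the gas phase.

The treatment of the low modes is the next choice, and it brings a 33.9 kcal/mol barrier at ωB97M-V/def2-TZVP//B3LYP-D3(BJ)/def2-SVP in the gas phase, in free energy (low modes after Grimme, 1 atm), above the separated molecules. The matching shift is this: the barrier, counted from the separated molecules, rises by 14.4 kcal/mol when free energy (low modes after Grimme, 1 atm) takes the place of electronic energy at B3LYP-D3(BJ)/def2-SVP in the gas phase.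

The standard state remains, and the concentration-based one replaces the pressure-based one. The harmonic treatment then brings a 31.4 kcal/mol barrier at ωB97M-V/def2-TZVP//B3LYP-D3(BJ)/def2-SVP in the gas phase, in free energy (harmonic, 1 M), above the separated molecules. Its shift reads like the others: the barrier, counted from the separated molecules, rises by 11.9 kcal/mol when free energy (harmonic, 1 M) takes the place of electronic energy at B3LYP-D3(BJ)/def2-SVP in the gas phase. The low-mode treatment on this standard state brings a 32.0 kcal/mol barrier at ωB97M-V/def2-TZVP//B3LYP-D3(BJ)/def2-SVP in the gas phase, in free energy (low modes after Grimme, 1 M), above the separated molecules. In the same way, the barrier, counted from the separated molecules, rises by 12.5 kcal/mol when free energy (low modes after Grimme, 1 M) takes the place of electronic energy at B3LYP-D3(BJ)/def2-SVP in the gas phase.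

The level of theory is the second thing to vary, and the geometries stay untouched while it varies. Side by side, the barrier in electronic energy above the separated molecules in the gas phase, always with the saddle point and the minima on both sides as optimised at B3LYP-D3(BJ)/def2-SVP, comes to 16.0 kcal/mol at B3LYP-D3(BJ)/def2-SVP, 24.1 kcal/mol at B3LYP/6-31G(d), 18.3 kcal/mol at M06-2X/6-311+G(d,p), 21.5 kcal/mol at ωB97X-D/6-311+G(d,p) and 19.5 kcal/mol at ωB97M-V/def2-TZVP.

The reference for each shift is the level of the geometry. Taking the levels one at a time, set against B3LYP-D3(BJ)/def2-SVP, B3LYP/6-31G(d)//B3LYP-D3(BJ)/def2-SVP raises the barrier, counted from the separated molecules, by 8.1 kcal/mol; both barriers are in electronic energy in the gas phase. Then, set against B3LYP-D3(BJ)/def2-SVP, M06-2X/6-311+G(d,p)//B3LYP-D3(BJ)/def2-SVP raises the barrier, counted from the separated molecules, by 2.3 kcal/mol; both barriers are in electronic energy in the gas phase. Finally, set against B3LYP-D3(BJ)/def2-SVP, ωB97X-D/6-311+G(d,p)//B3LYP-D3(BJ)/def2-SVP raises the barrier, counted from the separated molecules, by 5.5 kcal/mol; both barriers are in electronic energy in the gas phase.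

The step leads to the substituted ring and dinitrogen. The path has a reaction energy of -102.7 kcal/mol at B3LYP-D3(BJ)/def2-SVP in the gas phase, in electronic energy, between the minima at the two ends of the path. It also has a reaction energy of -104.8 kcal/mol at ωB97M-V/def2-TZVP//B3LYP-D3(BJ)/def2-SVP in the gas phase, in electronic energy, between the minima at the two ends of the path.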